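Look at the drawing first, `C/[CH:3]=[CH:4]/[CH:8]=[CH:5]/Cl.FC(F)[CH:2]=[O:1]>>C[C@@H:3]1[CH:4]=[CH:8][C@H:5](Cl)[C@H:2](C(F)F)[O:1]1`: a methyl group sits on C3, a chlorine on C5, and a difluoromethyl group on the carbonyl carbon C2. Which bonds must form? You need C5-C2 and C3-O1, and a six-membered ring closes. Meanwhile C4-C3 drops to a single bond, C5-C8 drops to a single bond, C2-O1 drops to a single bond, and C8-C4 rises to a double bond.

As drawn, from left to right, this step is a hetero-Diels-Alder reaction of a diene with a heterodienophile.

What would you expect from the structures alone? The forecaster reasoned that the difluoromethyl group should lower the aldehyde's empty orbital and with it the barrier, set against a plain aldehyde. The forecaster judged the chlorine on C5 to be roughly a wash for the rate. For the energy of reaction, the forecaster reasoned that two pi bonds would become two sigma bonds. The forecaster expected less energy to be released than in an all-carbon counterpart because the carbonyl pi bond is strong.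

How high is the climb? First the convention: here the level is ωB97M-V/def2-TZVP//B3LYP-D3(BJ)/def2-SVP in the gas phase, energies are told in electronic energy and a barrier is measured from the separated molecules, save where something else is named. The calculation gives a 19.2 kcal/mol barrier in electronic energy above the separated molecules at ωB97M-V/def2-TZVP//B3LYP-D3(BJ)/def2-SVP in the gas phase. On the height of that saddle point, the blind forecast of 23.0 kcal/mol for the barrier in electronic energy above the separated molecules at ωB97M-V/def2-TZVP//B3LYP-D3(BJ)/def2-SVP in the gas phase lies 3.8 kcal/mol over the calculated value.

Where else can you start the count? The pair of partners, once they have settled against each other, is a starting point of its own, and there you get a 20.1 kcal/mol barrier in electronic energy above the complex of the two partners at ωB97M-V/def2-TZVP//B3LYP-D3(BJ)/def2-SVP in the gas phase. Counted from the complex of the two partners the barrier in electronic energy at B3LYP-D3(BJ)/def2-SVP in the gas phase is 3.5 kcal/mol higher than counted from the separated molecules. Keep basis-set superposition in mind: with a double-zeta basis, partners that sit close use each other's basis functions, so the complex and the saddle point both come out a few kcal/mol too low relative to the separated molecules.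

Now keep the structures and change the method. What happens to the number? Level after level on the same structures (the saddle point and the minima on both sides, from B3LYP-D3(BJ)/def2-SVP), the barrier in electronic energy above the separated molecules in the gas phase reads 12.7 kcal/mol at B3LYP-D3(BJ)/def2-SVP, 12.9 kcal/mol at B3LYP-D3(BJ)/6-31G(d), 19.4 kcal/mol at ωB97X-D/6-311+G(d,p), 16.7 kcal/mol at ωB97X-D/def2-SVP and 19.2 kcal/mol at ωB97M-V/def2-TZVP. Take the shifts one at a time. First, going from B3LYP-D3(BJ)/def2-SVP to B3LYP-D3(BJ)/6-31G(d)//B3LYP-D3(BJ)/def2-SVP, in electronic energy in the gas phase, moves the barrier, counted from the separated molecules, by 0.2 kcal/mol: the two values count as about the same. Second, going from B3LYP-D3(BJ)/def2-SVP to ωB97X-D/def2-SVP//B3LYP-D3(BJ)/def2-SVP, in electronic energy in the gas phase, raises the barrier, counted from the separated molecules, by 4.0 kcal/mol. Third, going from B3LYP-D3(BJ)/def2-SVP to ωB97X-D/6-311+G(d,p)//B3LYP-D3(BJ)/def2-SVP, in electronic energy in the gas phase, raises the barrier, counted from the separated molecules, by 6.7 kcal/mol.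

And what if you surround the molecules with a continuum? Take the polar medium first: the barrier, counted from the separated molecules, moves by 0.2 kcal/mol on the way from the gas phase into a conductor-like polarizable continuum model of acetonitrile, at B3LYP-D3(BJ)/def2-SVP, in electronic energy: the two values count as about the same. With the other model, the barrier, counted from the separated molecules, moves by 0.2 kcal/mol on the way from the gas phase into the SMD (solvation model based on density) continuum model of acetonitrile, at B3LYP-D3(BJ)/def2-SVP, in electronic energy: the two values count as about the same. Now the nonpolar medium: the barrier, counted from the separated molecules, moves by 0.1 kcal/mol on the way from the gas phase into a conductor-like polarizable continuum model of toluene, at B3LYP-D3(BJ)/def2-SVP, in electronic energy: the two values count as about the same. Its other model completes the set: the barrier, counted from the separated molecules, moves by 0.5 kcal/mol on the way from the gas phase into the SMD (solvation model based on density) continuum model of toluene, at B3LYP-D3(BJ)/def2-SVP, in electronic energy: the two values count as about the same.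

Where does the step lead? The path ends with a reaction energy that comes to -26.6 kcal/mol in electronic energy between the minima at the two ends of the path at ωB97M-V/def2-TZVP//B3LYP-D3(BJ)/def2-SVP in the gas phase. The smaller basis gives a reaction energy that comes to -24.7 kcal/mol in electronic energy between the minima at the two ends of the path at B3LYP-D3(BJ)/def2-SVP in the gas phase. The separate molecules give a reaction energy that comes to -34.5 kcal/mol in electronic energy between the separate, relaxed molecules of the two sides at ωB97M-V/def2-TZVP//B3LYP-D3(BJ)/def2-SVP in the gas phase. The blind forecast of -19.0 kcal/mol for the reaction energy in electronic energy between the separate, relaxed molecules of the two sides at ωB97M-V/def2-TZVP//B3LYP-D3(BJ)/def2-SVP in the gas phase lies 15.5 kcal/mol over the calculated value.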